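I begin with the drawing. `CC(C)c1c([C:6](c2ccc(C(=O)O)cc2)=[CH2:3])cc2C(CCC(C)(C)c2c1)(C)C.C[C:7](C)C>>c12cc(C(C)C)c([C:6](c3ccc(cc3)C(O)=O)[CH2:3][C:7](C)(C)C)cc1C(CCC2(C)C)(C)C` C3 is the methylene end of the double bond and carries two hydrogens. C6 is the other end of that bond. C6 bears two aryl rings. One is a benzene ring with a carboxylic acid group opposite the point of attachment. The other has an isopropyl group on the ring carbon next to the attachment, and it is fused to a saturated ring with four methyl groups. C7 is the radical carbon of the tert-butyl radical, and three methyl groups sit on it. As drawn, the step is an addition of a carbon radical to the methylene carbon of a vinyl arene.

Now the bonds. C3-C7 forms. C3-C6 falls to a single bond. In the product C6 has three bonds and is the radical centre. I commit to that reading.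

Two questions come next. How close are C3 and C7 at the saddle point? How much has C3-C6 stretched there? In the calculation I find C3-C7 of length 2.37 Å in the transition structure and C3-C6 at 1.36 Å at the saddle point. I set the two other pictures beside these. One has a C3-C6 separation of 1.33 Å at the start of the path. The other has C3-C6 of length 1.50 Å at the product end of the path and C3-C7 at 1.56 Å at the path's product end.

Now I turn to the energies. For these, counting starts at the partners' complex, in gas-phase electronic energy. Behind structures and energies stands the neural network potential OrbMol v2. How high is the barrier? The computation gives a 5.0 kcal/mol barrier. And where does the step finish? For the whole step I get a reaction energy of -29.3 kcal/mol between the two end minima. Only one starting arrangement and conformer of the partners was followed. The potential mimics ωB97M-V with def2-TZVPD.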